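A: On seeing `C=[C:2]([NH:7]C)[NH:3][C:5]#N`, the forecaster thought of a cyano group passing from one nitrogen to the other. In the drawn structures N7 carries a methyl group and is bonded to C2. N3 is bonded to C2 as well and carries the cyano carbon C5.

B: And the products?

A: `C[NH:7][C:5]#N` and `C=[C:2]=[NH:3]`. Reading the structures, N7-C5 forms, N3-C5 breaks and N7-C2 breaks. The atoms C2, N3, C5 and N7 are the ones that react.

B: How did the forecaster get from there to a barrier?

A: The forecaster reasoned that a cyclic shift over four centres should be costly, because the migrating carbon could not align with both nitrogens at once. It thought that the cyano group would migrate readily and that the methyl group on N7 would help the attack. On balance the forecaster expected a high barrier.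

B: What about the geometry?

A: The forecaster expected both breaking bonds to be stretched at the saddle point. It guessed that the transfer of the cyano group would run somewhat ahead of the fragmentation, so that N7-C2 should be a little less stretched than N3-C5. The forecaster argued that a stabilised starting material would be traded for two costlier fragments, and it expected a late transition state for that reason.

B: Then to the computed structure. What is the starting length of the bond to the cyano carbon?

A: The optimised geometries have N3-C5 measuring 1.34 Å at the reactant end of the path and N3-C5 measuring 2.22 Å at the transition state. For this length, the forecast of 1.80 Å for N3-C5 is 0.42 Å shorter than the calculated value.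

B: Now the other breaking bond, N7-C2.

A: Here the calculation finds N7-C2 measuring 1.39 Å at the reactant end of the path and N7-C2 measuring 1.57 Å at the transition state. The forecast of 1.75 Å for N7-C2 is 0.18 Å longer than the calculated value.

B: How do the two compare at the saddle point?

A: N7-C2 at the transition state, 1.57 Å, is shorter than N3-C5, 2.22 Å. The new bond appears as N7-C5 measuring 1.42 Å at the transition state, against N7-C5 measuring 1.33 Å at the product end of the path.

B: Which motion carries the system over the top?

A: The saddle point has a single imaginary frequency of 181i cm-1, and of the stretching of the three forming and breaking bonds in the imaginary mode, N3-C5 makes up 93%.

B: Lengths are one measure. What do the bond orders say?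

A: A word on terms: by bond order is meant the Wiberg bond order in the IAO basis, by charge the IAO charge, at B3LYP-D3(BJ)/def2-SVP. With that, N3-C5 stands at 87% of its change in bond order at the transition state, and N7-C5 stands at 79% of its change in bond order. For the fragmentation, N7-C2 stands at 33% of its change in bond order.

B: Does N3-C2 take part?

A: The analysis assigns a bond order of 1.49 for N3-C2. The charges on the two nitrogens can be read in pairs. N3 carries -0.31 e on N3 at the reactant end of the path and -0.59 e on N3 at the transition state. N7 carries -0.34 e on N7 at the reactant end of the path and -0.08 e on N7 at the transition state.

B: And the sequence along the path?

A: The path has a single stage, and along the path N7-C2 lags behind N3-C5.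

B: Where on the path does the saddle point lie, then?

A: The three forming and breaking bonds have made 66% of their change in bond order on average at the transition state. On its position, the blind forecast that the transition state would be late holds: the saddle point is late.

B: That leaves the energies. On what footing are they quoted?

A: The convention: energies are given in electronic energy at ωB97M-V/def2-TZVP//B3LYP-D3(BJ)/def2-SVP in the gas phase, unless something else is named, and a barrier is counted from the minimum at the reactant end of the path. Between the two ends the calculation gives a 19.6 kcal/mol reaction energy in electronic energy between the minima at the two ends of the path at ωB97M-V/def2-TZVP//B3LYP-D3(BJ)/def2-SVP in the gas phase.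

B: How high is the climb?

A: Two other functionals can be quoted ahead of the reference one. One yields a barrier in electronic energy above the minimum at the reactant end of the path at B3LYP-D3(BJ)/def2-SVP in the gas phase that comes to 64.4 kcal/mol. Another yields a barrier in electronic energy above the minimum at the reactant end of the path at M06-2X/def2-TZVP//B3LYP-D3(BJ)/def2-SVP in the gas phase that comes to 62.6 kcal/mol. The reference value is a barrier in electronic energy above the minimum at the reactant end of the path at ωB97M-V/def2-TZVP//B3LYP-D3(BJ)/def2-SVP in the gas phase that comes to 61.3 kcal/mol. The blind forecast of 41.0 kcal/mol for the barrier in electronic energy above the minimum at the reactant end of the path at ωB97M-V/def2-TZVP//B3LYP-D3(BJ)/def2-SVP in the gas phase lies 20.3 kcal/mol under the calculated value.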